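Start with the groups, and keep your eye on the drawings before you ask for any number. In the diene `C[C:1]([CH:3]=[CH2:2])=[CH2:5]` a methyl group sits on C1, and C1 is bonded to C3 and to C5. Both ends of that diene, C2 and C5, are methylene ends. The aldehyde `Brc1ccc(C[CH:7]=[O:4])cc1` has one hydrogen on C7, and a methylene group links C7 to a benzene ring that carries a bromine opposite the link.

What happens to these two molecules? Here is the reaction as drawn for the methyl member: `C[C:1]([CH:3]=[CH2:2])=[CH2:5].Brc1ccc(C[CH:7]=[O:4])cc1>>C[C:1]1=[CH:3][CH2:2][C@H:7](Cc2ccc(Br)cc2)[O:4][CH2:5]1`. You can see that two bonds form, C2-C7 and C5-O4. C7-O4 drops to a single bond, C1-C5 drops to a single bond and C2-C3 drops to a single bond, while C3-C1 rises to a double bond. The product has a ring of six atoms: C1, C3, C2, C7, O4 and C5. Walk around that ring and you will find the group still on C1, now on a ring double bond, and the methylene link still on C7. At the transition state the reacting atoms form a ring of six atoms in all five members.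

What differs between the members? Only the group on C1. Besides the methyl diene you have `[CH2:2]=[CH:3][C:1](=[CH2:5])C=O` with a formyl group, `[CH2:2]=[CH:3][C:1](=[CH2:5])F` with a fluorine, `[CH2:2]=[CH:3][C:1](=[CH2:5])Cl` with a chlorine and `[CH2:2]=[CH:3][C:1](=[CH2:5])Br` with a bromine. The aldehyde partner stays the same throughout. Sort the members as drawn. The methyl and formyl members put a carbon on C1, and the formyl carbon has a double bond to its own oxygen. The fluoro, chloro and bromo members put a single halogen atom there.

Where does that place the group relative to the reacting atoms? C1 belongs to neither forming bond. It is bonded directly to C5, the carbon that takes O4, and it stands two bonds away from C2, the carbon that takes C7.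

What would you predict from this alone? The forecaster reasoned that the carbonyl group was the electron-poor partner. It expected that the barrier would fall as the diene became richer in electrons. The methyl group should give the most electron-rich diene and the lowest barrier. The formyl group should pull electron density out of the diene and sit highest. All three halogens should withdraw electrons, and fluorine should withdraw most strongly. Chlorine and bromine should withdraw less; bromine should be slightly better than chlorine. The forecaster concluded that the barriers would rise from methyl through bromo, chloro and fluoro to formyl.

Now to the calculation. One convention covers everything that comes: unless the sentence names something else, read every energy as electronic energy at ωB97M-V/def2-TZVP on geometries from B3LYP-D3(BJ)/def2-SVP in the gas phase and every barrier as measured from the separated molecules.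

The blind forecast that the barriers would rise in the order the methyl member, the bromo member, the chloro member, the fluoro member and the formyl member does not hold: in rising order of the barrier in electronic energy above the separated molecules at ωB97M-V/def2-TZVP//B3LYP-D3(BJ)/def2-SVP in the gas phase: the formyl member, 18.9 kcal/mol; the methyl member, 24.0 kcal/mol, and the bromo member, 24.6 kcal/mol, and the chloro member, 24.7 kcal/mol, about the same; the fluoro member, 27.3 kcal/mol. Across the five, the calculation finds a range of 8.4 kcal/mol between the lowest and the highest value of the barrier in electronic energy above the separated molecules at ωB97M-V/def2-TZVP//B3LYP-D3(BJ)/def2-SVP in the gas phase in the series.

What else changes from member to member? Take one quantity at a time, and begin with the energy of the whole reaction. In rising order of the reaction energy in electronic energy between the separate, relaxed molecules of the two sides at ωB97M-V/def2-TZVP//B3LYP-D3(BJ)/def2-SVP in the gas phase: the formyl member, -32.9 kcal/mol; the bromo member, -29.8 kcal/mol, and the chloro member, -29.8 kcal/mol, and the methyl member, -29.7 kcal/mol, about the same; the fluoro member, -27.4 kcal/mol.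

Does the reaction energy go along with the barrier here?

Among the five members, in every pair that differs in both, the lower barrier in electronic energy above the separated molecules at ωB97M-V/def2-TZVP//B3LYP-D3(BJ)/def2-SVP in the gas phase goes with the lower reaction energy between the separate, relaxed molecules of the two sides.

Now step inside the transition states. For this part of the story, the charges are IAO charges and the bond orders are of Wiberg's kind, in the IAO basis, at B3LYP-D3(BJ)/def2-SVP. The transition state is central in all five members. Take the methyl member as your sample: on average the two forming bonds stand at 42% of their change in bond order at the transition state of the methyl member, and at the transition state of the methyl member, C5-O4 is less advanced than C2-C7.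

How far apart do the two carbons of the forming carbon-carbon bond stand in each member? The optimised structures have C2-C7 at 2.01 Å at the transition state of the methyl member, C2-C7 at 2.07 Å at the transition state of the formyl member and C2-C7 at 2.01 Å at the transition state of the fluoro member. The two remaining members have C2-C7 at 2.03 Å at the transition state of the chloro member and C2-C7 at 2.04 Å at the transition state of the bromo member.

And how evenly do the two forming bonds change? Here the calculation has a synchronicity of 0.81 at the transition state of the methyl member, a synchronicity of 0.93 at the transition state of the formyl member and a synchronicity of 0.83 at the transition state of the fluoro member. Alongside those stand a synchronicity of 0.86 at the transition state of the chloro member and a synchronicity of 0.87 at the transition state of the bromo member.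

One more quantity is worth your attention, and it belongs to the atom right beside the group. Go back to the drawing and find C5, bonded to C1 and taking O4. In the computed structures you meet a charge of -0.14 e on C5 at the transition state of the methyl member, a charge of -0.11 e on C5 at the transition state of the formyl member and a charge of -0.17 e on C5 at the transition state of the fluoro member. Beside them stand a charge of -0.14 e on C5 at the transition state of the chloro member and a charge of -0.13 e on C5 at the transition state of the bromo member.

Does the charge on C5 at the transition state go along with the barrier here?

Among the five members, in every pair that differs in both, the lower barrier in electronic energy above the separated molecules at ωB97M-V/def2-TZVP//B3LYP-D3(BJ)/def2-SVP in the gas phase goes with the less negative charge on C5 at the transition state; in one further pair the barrier differs though that charge does not.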